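The forecaster's first thought on seeing `c1[c:5]([CH:8](C)C)sc(c1)S(NC(=O)Nc1ccc(Cl)cc1)(=O)=O.c12c(cccc2)C([N:6](C1=O)[O:2])=O>>O=S(c1cc[c:5](s1)[C:8](C)C)(NC(Nc1ccc(cc1)Cl)=O)=O.O=C1[N:6](C(c2ccccc12)=O)[OH:2]` was that the electrophilic oxygen radical of the phthalimide oxyl would take the tertiary hydrogen H8 from C8. The forecaster had the structures, the bonds that change, the method and the questions, but no number. Read left to right, the step is a hydrogen atom transfer to the phthalimide N-oxyl radical. As drawn, C8 carries H8 and two methyl groups and is bonded to C5 of the thiophene ring, and O2 sits on N6.

How weak should the breaking bond be? The forecaster reasoned that it would be weak because the radical left behind would be stabilised by the two methyl groups and by delocalisation into the ring through C5. It expected the new oxygen-hydrogen bond to be the stronger one.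

What should the barrier depend on beyond that? The forecaster thought the exposed oxyl oxygen could approach C8 along a nearly straight line. The forecaster assumed that contacts with the acidic sulfonylurea hydrogens or the aromatic rings might bind the two partners. It reasoned that some of this binding could be lost at the transition state, which would raise the barrier somewhat.

Where should H8 stand at the transition state? The forecaster expected that structure to be central. The forecaster reasoned that a carbon-hydrogen bond should be longer by nature than an oxygen-hydrogen bond. It concluded that H8 should lie farther from C8 than from O2, with the new bond clearly stretched beyond a normal hydroxyl bond.

Now the height of the barrier. Barriers are counted from the complex of the two partners, in gas-phase electronic energy. The source of both geometries and energies is a neural network potential, OrbMol v2. The potential was built to copy ωB97M-V with def2-TZVPD. The electronic energies were corrected by a small network taught on related steps at the potential's target DFT level. For this step the calculation finds an activation barrier of 19.8 kcal/mol. The blind guess of 14.0 kcal/mol for the barrier came out 5.8 kcal/mol too low. A single arrangement and conformer of the partners was followed, and a lower one is not ruled out.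

What happens in the bonds beside the reacting atoms? The bond from C8 into the ring shows C8-C5 at 1.51 Å at the start of the path, a C8-C5 distance of 1.47 Å at the saddle and a C8-C5 distance of 1.39 Å at the path's end. On the oxyl side, the optimised structures have N6-O2 at 1.25 Å at the start of the path, an N6-O2 distance of 1.32 Å at the saddle point and an N6-O2 distance of 1.36 Å at the path's product end.

How far has the breaking bond stretched? The computed structures give C8-H8 measuring 1.09 Å at the path's start and a C8-H8 distance of 1.29 Å at the transition state. The forecast of 1.30 Å for C8-H8 came out 0.01 Å too long.

And the forming bond? Its computed values are an H8-O2 distance of 0.97 Å at the product end and an H8-O2 distance of 1.26 Å at the saddle. The guess of 1.22 Å for H8-O2 lay 0.04 Å too short. Zero-point energy is left out of the electronic energies, while a hydrogen moves in this step.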